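Which bonds have to be made and which broken in `Br[c:1]1o[cH:8][cH:3][cH:5]1.CS(=O)(=O)[C:4]#[C:6]c1ccccc1>>CS(=O)(=O)[C:4]1=[C:6](c2ccccc2)[C@H:8]2O[C@:1]1(Br)[CH:5]=[CH:3]2`? Two bonds form, C1-C4 and C8-C6, and none breaks outright. Now follow the ring of the left-hand molecule: C1-C5 drops to a single bond, C3-C8 drops to a single bond, and C5-C3 rises to a double bond. C4-C6 is drawn triple on the left and double on the right. Bromine stays on C1, the sulfonyl group on C4 and the phenyl group on C6, while the ring oxygen stays bonded to C1 and C8 as a bridge. At the saddle point the reacting atoms form a ring of six atoms.

As drawn, from left to right, this step is a Diels-Alder reaction with an alkyne as the dienophile. A second start with the sulfonyl group turned by a quarter turn about its bond to the alkyne carbon led to another saddle point, about as high in electronic energy (b3lyp-d3bj with def2-svp), so the saddle point given here is one of the two found, and its barrier is not shown to be the lowest.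

The saddle point and the minima on both sides were optimised at B3LYP-D3(BJ)/def2-SVP, and every other level is a single point on those geometries. How high is the barrier, then, and how far does the number differ from level to level? Unless something else is named, barriers are counted from the separated molecules and given in electronic energy, in the gas phase, at B3LYP-D3(BJ)/def2-SVP. Your starting value is a barrier that comes to 12.4 kcal/mol in electronic energy above the separated molecules at B3LYP-D3(BJ)/def2-SVP in the gas phase.

Hold the basis set and go through the functionals. First in the row stands a barrier that comes to 26.1 kcal/mol in electronic energy above the separated molecules at B3LYP/def2-SVP//B3LYP-D3(BJ)/def2-SVP in the gas phase. Next comes a barrier that comes to 10.3 kcal/mol in electronic energy above the separated molecules at PBE0-D3(BJ)/def2-SVP//B3LYP-D3(BJ)/def2-SVP in the gas phase. The third name carries a barrier that comes to 17.5 kcal/mol in electronic energy above the separated molecules at ωB97X-D/def2-SVP//B3LYP-D3(BJ)/def2-SVP in the gas phase. And with another basis set? There you get a barrier that comes to 12.2 kcal/mol in electronic energy above the separated molecules at B3LYP-D3(BJ)/6-31G(d)//B3LYP-D3(BJ)/def2-SVP in the gas phase.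

What about the two ends of the step? Start again from the geometry's own level, with a reaction energy of -23.1 kcal/mol in electronic energy between the separate, relaxed molecules of the two sides at B3LYP-D3(BJ)/def2-SVP in the gas phase. Then come a reaction energy of -8.1 kcal/mol in electronic energy between the separate, relaxed molecules of the two sides at B3LYP/def2-SVP//B3LYP-D3(BJ)/def2-SVP in the gas phase and a reaction energy of -30.2 kcal/mol in electronic energy between the separate, relaxed molecules of the two sides at PBE0-D3(BJ)/def2-SVP//B3LYP-D3(BJ)/def2-SVP in the gas phase. The row closes with a reaction energy of -24.6 kcal/mol in electronic energy between the separate, relaxed molecules of the two sides at ωB97X-D/def2-SVP//B3LYP-D3(BJ)/def2-SVP in the gas phase and a reaction energy of -23.7 kcal/mol in electronic energy between the separate, relaxed molecules of the two sides at B3LYP-D3(BJ)/6-31G(d)//B3LYP-D3(BJ)/def2-SVP in the gas phase.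

Now, how large is each shift of the barrier? Begin with the dispersion term: at B3LYP-D3(BJ)/def2-SVP, in electronic energy, the D3(BJ) dispersion term lowers the barrier, counted from the separated molecules, by 13.7 kcal/mol. For the next name in the row, set against B3LYP-D3(BJ)/def2-SVP, PBE0-D3(BJ)/def2-SVP//B3LYP-D3(BJ)/def2-SVP lowers the barrier, counted from the separated molecules, by 2.1 kcal/mol; both barriers are in electronic energy in the gas phase. For the one after it, set against B3LYP-D3(BJ)/def2-SVP, ωB97X-D/def2-SVP//B3LYP-D3(BJ)/def2-SVP raises the barrier, counted from the separated molecules, by 5.1 kcal/mol; both barriers are in electronic energy in the gas phase. And for the other basis set, set against B3LYP-D3(BJ)/def2-SVP, B3LYP-D3(BJ)/6-31G(d)//B3LYP-D3(BJ)/def2-SVP moves the barrier, counted from the separated molecules, by 0.2 kcal/mol: the two values count as about the same; both barriers are in electronic energy in the gas phase.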